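Look at the two molecules before anything else. The diene `Cl/[CH:9]=[CH:8]/[CH:1]=[CH2:7]` carries a chlorine on C9, while its other end, C7, is a plain methylene carbon. The partner `CO[C:5]1=[CH:2]CCC1=O` is a ring of five carbon atoms with a ring double bond, C2-C5. What sits on C5? A methoxy group, and the ring neighbour of C5 is the carbonyl carbon. C2 bears only a hydrogen and a ring methylene neighbour.

Which bonds must change? Read them off the product `CO[C@:5]12C(=O)CC[C@H:2]1[CH2:7][CH:1]=[CH:8][C@@H:9]2Cl`. C7-C2 forms and C9-C5 forms. C7-C1 drops to a single bond, C8-C9 drops to a single bond, and C2-C5 drops to a single bond. C1-C8 rises to a double bond. Two carbon-carbon bonds are new, so the product holds a second carbocycle joined to the old one along C2-C5, and the chlorine on C9 ends up next to the methoxy-bearing C5. At the saddle point the reacting atoms form a ring of six atoms, and the approach is exo.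

The saddle point and the minima on both sides were optimised at B3LYP-D3(BJ)/def2-SVP in the gas phase; every other level named below is a single point on those structures. You now have two questions. How high is the climb from the two molecules to this saddle point? And how much does that number depend on the level that is asked?

One convention comes in ahead of any energy: barriers are counted from the separated molecules; unless something else is named they are given in electronic energy, in the gas phase, at B3LYP-D3(BJ)/def2-SVP. For the climb itself, with the saddle point and the minima on both sides kept as optimised at B3LYP-D3(BJ)/def2-SVP, the barrier in electronic energy above the separated molecules in the gas phase comes to 11.1 kcal/mol at B3LYP-D3(BJ)/def2-SVP, 12.1 kcal/mol at B3LYP-D3(BJ)/6-31G(d) and 15.9 kcal/mol at M06-2X/6-31G(d). You have met two levels that share a name up to the basis set; turn now to the remaining level, where set against B3LYP-D3(BJ)/def2-SVP, M06-2X/6-31G(d)//B3LYP-D3(BJ)/def2-SVP raises the barrier, counted from the separated molecules, by 4.8 kcal/mol, both in electronic energy in the gas phase.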